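As drawn, the step reads `CC(=O)c1ccc(/[CH:7]=[CH:8]/[CH2:4][O:2][C:5]#[N:6])cc1>>CC(=O)c1ccc([C@H:7]([CH:8]=[CH2:4])[N:6]=[C:5]=[O:2])cc1`. C7 carries the aryl ring, and the para position of that ring holds an acetyl group. C7 is double-bonded to C8, and C8 is joined to C4. C4 is a methylene end bonded to O2, and O2 carries the cyano group made up of C5 and N6. The nitrogen N6 has to reach the aryl-bearing carbon C7. N6-C7 forms and O2-C4 breaks. C5-O2 rises to a double bond, C4-C8 rises to a double bond, C5-N6 drops to a double bond, and C8-C7 drops to a single bond. The reacting atoms form a ring of six atoms at the transition state.

As drawn, from left to right, this step is a [3,3]-sigmatropic rearrangement of an allylic cyanate or thiocyanate to an isocyanate or isothiocyanate.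

The forecaster reasoned that no strong charges would need to develop in that ring. The forecaster thought that the aryl ring should support any partial positive character at C7. The forecaster judged the effect of the acetyl group to be small. The forecaster expected an easy climb. The forecaster reasoned that the alkene would give up its conjugation with the ring and that this loss would make the step less downhill. The forecaster argued that the isocyanate linkage would outweigh that loss. The forecaster expected a clearly downhill reaction.

Before any number, one note on the bookkeeping: energies are given in electronic energy at ωB97M-V/def2-TZVP//B3LYP-D3(BJ)/def2-SVP in the gas phase and a barrier is counted from the reactant at its lowest located minimum, unless something else is named. The calculation gives a barrier of 18.4 kcal/mol at ωB97M-V/def2-TZVP//B3LYP-D3(BJ)/def2-SVP in the gas phase, in electronic energy, above the reactant at its lowest located minimum. The blind forecast of 23.0 kcal/mol for the barrier in electronic energy above the reactant at its lowest located minimum at ωB97M-V/def2-TZVP//B3LYP-D3(BJ)/def2-SVP in the gas phase lies 4.6 kcal/mol over the calculated value.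

The same saddle point can be quoted in other kinds of energy. Zero-point energy comes in with a barrier of 17.1 kcal/mol at ωB97M-V/def2-TZVP//B3LYP-D3(BJ)/def2-SVP in the gas phase, in electronic energy with zero-point energy, above the reactant at its lowest located minimum. The next kind brings a barrier of 16.7 kcal/mol at ωB97M-V/def2-TZVP//B3LYP-D3(BJ)/def2-SVP in the gas phase, in enthalpy, above the reactant at its lowest located minimum. Free energy then shows a barrier of 18.3 kcal/mol at ωB97M-V/def2-TZVP//B3LYP-D3(BJ)/def2-SVP in the gas phase, in free energy (harmonic, 1 atm), above the reactant at its lowest located minimum. A different handling of the soft vibrations yields a barrier of 17.8 kcal/mol at ωB97M-V/def2-TZVP//B3LYP-D3(BJ)/def2-SVP in the gas phase, in free energy (low modes after Grimme, 1 atm), above the reactant at its lowest located minimum. The standard state fixes the concentration at which a dissolved species is counted when its free energy is quoted. Changing it leaves the harmonic treatment with a barrier of 18.3 kcal/mol at ωB97M-V/def2-TZVP//B3LYP-D3(BJ)/def2-SVP in the gas phase, in free energy (harmonic, 1 M), above the reactant at its lowest located minimum. The treatment of the soft vibrations then stands at a barrier of 17.8 kcal/mol at ωB97M-V/def2-TZVP//B3LYP-D3(BJ)/def2-SVP in the gas phase, in free energy (low modes after Grimme, 1 M), above the reactant at its lowest located minimum.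

Now the same structures go through other methods. Side by side, the barrier in electronic energy above the reactant at its lowest located minimum in the gas phase, always with the saddle point and the minima on both sides as optimised at B3LYP-D3(BJ)/def2-SVP, comes to 13.4 kcal/mol at B3LYP-D3(BJ)/def2-SVP, 11.0 kcal/mol at B3LYP-D3(BJ)/def2-TZVP, 21.2 kcal/mol at M06-2X/def2-TZVP, 18.2 kcal/mol at ωB97X-D/def2-TZVP and 18.4 kcal/mol at ωB97M-V/def2-TZVP. Three shifts can be read against the level of the geometry. First, set against B3LYP-D3(BJ)/def2-SVP, B3LYP-D3(BJ)/def2-TZVP//B3LYP-D3(BJ)/def2-SVP lowers the barrier, counted from the reactant at its lowest located minimum, by 2.4 kcal/mol; both barriers are in electronic energy in the gas phase. Second, set against B3LYP-D3(BJ)/def2-SVP, M06-2X/def2-TZVP//B3LYP-D3(BJ)/def2-SVP raises the barrier, counted from the reactant at its lowest located minimum, by 7.8 kcal/mol; both barriers are in electronic energy in the gas phase. Third, set against B3LYP-D3(BJ)/def2-SVP, ωB97X-D/def2-TZVP//B3LYP-D3(BJ)/def2-SVP raises the barrier, counted from the reactant at its lowest located minimum, by 4.8 kcal/mol; both barriers are in electronic energy in the gas phase.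

That leaves the place where the step ends. The step closes with a -23.7 kcal/mol reaction energy at ωB97M-V/def2-TZVP//B3LYP-D3(BJ)/def2-SVP in the gas phase, in electronic energy, between the minima at the two ends of the path. The calculation also has a -23.7 kcal/mol reaction energy at ωB97M-V/def2-TZVP//B3LYP-D3(BJ)/def2-SVP in the gas phase, in electronic energy, between the reactant and the product, each at its lowest located minimum. The step also carries a -25.8 kcal/mol reaction energy at B3LYP-D3(BJ)/def2-SVP in the gas phase, in electronic energy, between the minima at the two ends of the path. The blind forecast of -21.0 kcal/mol for the reaction energy in electronic energy between the reactant and the product, each at its lowest located minimum at ωB97M-V/def2-TZVP//B3LYP-D3(BJ)/def2-SVP in the gas phase lies 2.7 kcal/mol over the calculated value.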